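`O=C1NC[C@@H]2[N:6]1[CH2:4]2`

N6-H4 has to be made and C4-H4 has to be broken, and here is the reaction that does it: `O=C1NC[C@@H]2[N:6]1[CH2:4]2>>O=C1NC[C@@H]2[NH+:6]1[CH-:4]2`. A class here gathers steps in which the same bonds change; in this step a hydrogen-nitrogen bond forms and a carbon-hydrogen bond breaks; its fellow members are steps that start from one molecule, from two public data sets, recomputed here. Of a structure only the changing bonds, and which of them have an atom in common, decide on membership; 9 non-hydrogen atoms is the largest member's size.

Start with what you are looking at. The reactant is one neutral molecule with two rings, a five-membered ring and a three-membered ring, and the rings share a single carbon-nitrogen edge. Which atom is the nitrogen of that edge? That atom is N6, and it has three bonds, all to heavy atoms: one to the carbonyl carbon, one to the ring-fusion carbon, one to C4. It carries no hydrogen and no formal charge. And C4? It is the methylene carbon of the three-membered ring, bonded to N6, to the ring-fusion carbon and to two hydrogens, of which H4 is one. Go the other way round the five-membered ring from the carbonyl carbon and you meet a second nitrogen, which carries one hydrogen, then a further methylene carbon. Between which atoms does H4 pass? C4 and N6 are direct neighbours. What is new in the product? N6 now bears four bonds, one of them to the former H4, and a formal positive charge; C4 bears one hydrogen and a formal negative charge.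

Counted from the minimum at the reactant end of the path: electronic energies, gas phase, geometries from B3LYP-D3(BJ)/def2-SVP throughout. 67.5 kcal/mol at B3LYP/def2-SVP, 66.9 kcal/mol at B3LYP-D3(BJ)/def2-SVP: this step's barrier moves by -0.6 kcal/mol between the two. Eight of ten of the 223 steps of its class computed alike show a move between -0.6 kcal/mol and +0.2 kcal/mol, with a median of -0.2 kcal/mol: this step lies at the lower edge of that span. In the median the class hardly moves, by -0.2 kcal/mol: what matters is the allowance; the barrier at B3LYP-D3(BJ)/def2-SVP of a next step computed alike is estimated by its barrier at B3LYP/def2-SVP with the class's median added, give or take 0.4 kcal/mol: of the steps counted, eight of ten or more bear that out. Taken as it is, this step's barrier at B3LYP/def2-SVP misses the one at B3LYP-D3(BJ)/def2-SVP by 0.6 kcal/mol; once the median is added the distance is 0.4 kcal/mol (the sum: 67.3 kcal/mol): within the allowance. This step belongs to the 223 steps counted.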